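Bonds to make and break in `c1coc([N+:5]([CH-:3][CH:9]=[CH2:2])=[CH2:6])c1>>c1coc([N:5]2[CH:3]=[CH:9][CH2:2][CH2:6]2)c1`: C6-C2 forms, N5-C6 drops to a single bond, C9-C2 drops to a single bond, C3-C9 rises to a double bond, and no bond breaks outright. The starting molecule is an open chain of five atoms, running C6, N5, C3, C9, C2, with opposite formal charges on two neighbours: N5 is positive, C3 is negative, and the molecule as a whole is neutral. Now the groups. C6 is a bare methylene end, double-bonded to N5. C3 bears one hydrogen and the vinyl group, whose inner carbon is C9 and whose terminal methylene carbon is C2. N5 carries a furan ring, attached through a ring carbon next to the furan oxygen. New in the product: a ring of five atoms that contains N5 and has no formal charges. In that ring C2 and C6 are methylene carbons, C3 and C9 are alkene carbons with one hydrogen each, and N5 is a neutral nitrogen with three single bonds.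

This reaction's class has a card (a summary in numbers, counted over reactions of one class), which rests on 35 reactions of our own computing; each is, as drawn, a 1,5-electrocyclisation of a C-vinyl azomethine ylide; without exception they start from an azomethine ylide with a CH2 end, a vinyl group as the only group on its other carbon and a carbon group other than methyl on nitrogen. At ωB97M-V/def2-TZVP//B3LYP-D3(BJ)/def2-SVP in the gas phase, all energies are electronic; a barrier counts from the minimum at the reactant end of the path. The barriers on the card centre on a median of 8.1 kcal/mol and, for eight of ten, stay between 7.6 kcal/mol and 9.4 kcal/mol. For a member left out, the estimate by the others' median lies 0.8 kcal/mol from its calculated barrier on the mean; it comes within two kcal/mol for 89% of the members. For this reaction the estimate, the median of the other members, is 8.1 kcal/mol. Computed, this reaction's barrier comes to 6.2 kcal/mol. Of the card's barriers eight in ten fill a range, and this one lies under its lower end. At 1.9 kcal/mol too high, the estimate's miss is larger than the card's mean error of 0.8 kcal/mol. At the saddle point, in eight of ten of the card's reactions C6-C2 measures between 2.46 Å and 2.52 Å; the card's estimate is 2.49 Å, the calculated length 2.51 Å.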